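`C[Si](C)(C)[C:1]#[N+:6][O-:9].C[C:4](F)=[CH2:3]>>C[Si](C)(C)[C:1]1=[N:6][O:9][C@:4](C)(F)[CH2:3]1`

`Fc1ccc([C:1]#[N+:6][O-:9])cc1.C[C:4](F)=[CH2:3]>>C[C@:4]1(F)[O:9][N:6]=[C:1](c2ccc(F)cc2)[CH2:3]1`

Read from left to right, both reactions drawn here are of one class: each is a 1,3-dipolar cycloaddition of a nitrile oxide to an alkene.

Same in both the trimethylsilyl member and the 4-fluorophenyl member: the alkene. C3 is its methylene end, double-bonded to C4, and C4 carries a fluorine and a methyl group. Same too is the reacting core of the nitrile oxide: C1 triple-bonded to N6, which has the formal plus charge, and N6 bonded to O9, which has the formal minus charge. Two bonds form in each reaction, C1-C3 and O9-C4. No bond is drawn as breaking. C1-N6 drops to a double bond, C3-C4 drops to a single bond, and the two formal charges are gone from the drawn products. The one change is the group on C1, an atom that gains a new bond. In the trimethylsilyl member that group is a silicon carrying three methyl groups, bonded to C1 through the silicon. In the 4-fluorophenyl member it is a benzene ring bonded to C1 through one ring carbon, with a fluorine on the ring carbon opposite. Each product is a five-membered ring of C1, N6, O9, C4 and C3. C4 keeps its fluorine and methyl group in the ring, next to O9, and C3 is now a ring methylene between C1 and C4. The varied group stays on C1, beside the ring's carbon-nitrogen double bond.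

Both members' barriers are counted from the separated molecules; the barriers are told in electronic energy, in the gas phase; which barrier is the lower is said only for gaps over 1.0 kcal/mol; no structure is optimised anew for either level: the geometries are those of B3LYP-D3(BJ)/def2-SVP.

For the trimethylsilyl member the barrier at M06-2X/def2-TZVP is 23.1 kcal/mol, for the 4-fluorophenyl member it is 17.3 kcal/mol; between the two lies a gap of 5.8 kcal/mol, the 4-fluorophenyl member being the lower.

At ωB97M-V/def2-TZVP the calculation gives 20.4 kcal/mol for the trimethylsilyl member and 14.7 kcal/mol for the 4-fluorophenyl member; the 4-fluorophenyl member's is the lower by 5.7 kcal/mol.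

Between M06-2X/def2-TZVP and ωB97M-V/def2-TZVP the two barriers move by -2.7 kcal/mol (the trimethylsilyl member) and -2.6 kcal/mol (the 4-fluorophenyl member); the gap between the two, counted as the 4-fluorophenyl member's barrier less the trimethylsilyl member's, changes from -5.8 kcal/mol to -5.7 kcal/mol, by 0.1 kcal/mol.

With 865 pairs of 961 reactions of this class counted, a gap moves by 0.2 kcal/mol in the median where a barrier moves by 3.1 kcal/mol (sizes alone), and by 0.6 kcal/mol or less in eight pairs of ten; where the gap is called at M06-2X/def2-TZVP, in 479 pairs, the order holds at ωB97M-V/def2-TZVP in 462, turns in none and is too close to call in 17; the count holds this pair too.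

With a further pair of the class in view, the gap at M06-2X/def2-TZVP carries over to ωB97M-V/def2-TZVP as it is, within 0.6 kcal/mol in eight cases of ten; a single barrier is another matter: its median move, 3.1 kcal/mol, is at least twice the gap's, 0.2 kcal/mol; these numbers leave aside how near either level comes to the truth.

This pair's own move of the gap, 0.1 kcal/mol, lies within the 0.6 kcal/mol of eight in ten; the order of the two holds, with the 4-fluorophenyl member the lower at M06-2X/def2-TZVP as at ωB97M-V/def2-TZVP.

How often such an estimate holds was counted on some computed cases of the class; for further cases it may hold less often.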